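`C[C:8]#[N+:7][CH2-:1].C1CC[C:4](=[O:2])C1`

Methyl on C8, a methylene end at C1, and C4 as the carbonyl carbon of cyclopentanone: those are the groups at the atoms that react in `C[C:8]#[N+:7][CH2-:1].C1CC[C:4](=[O:2])C1>>C[C:8]1=[N:7][CH2:1][O:2][C:4]12CCCC2`. As drawn, from left to right, this step is a 1,3-dipolar cycloaddition of a nitrile ylide to a carbonyl group.

Left side, two molecules. The ylide is a chain of three heavy atoms with a methyl tail: C8 carries a triple bond to N7, N7 carries the formal plus charge, and C1 carries the formal minus charge. The partner is cyclopentanone, with O2 double-bonded to C4. Right side, one molecule, and no formal charges are drawn on it. Two bonds are new there: C8-C4, between the nitrile carbon of the ylide and the carbonyl carbon, and C1-O2, between the methylene end and the carbonyl oxygen. C4-O2 drops to a single bond. The triple bond of the ylide is drawn as a carbon-nitrogen double bond in the product. The new ring has five members: C8, N7, C1, O2 and C4. C4 is now a spiro centre, the one atom shared by this ring and the carbocycle of the ketone.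

The geometries, the harmonic frequencies and the energies all come from one level, B3LYP-D3(BJ)/def2-SVP in the gas phase; the two reaction energies told here are taken between the separate, relaxed molecules of the two sides, as the product side's energy less the reactant side's; throughout this class two molecules become one; each species counts as an ideal gas at 1 atm, 298.15 K. In electronic energy the reaction energy is -52.0 kcal/mol, in free energy -33.6 kcal/mol: this step's correction comes to +18.4 kcal/mol. +14.1 kcal/mol is the entropy term by itself: two freely moving molecules have become one, which trades translation and rotation for vibration; the rest of the correction, +4.3 kcal/mol, is zero-point energy and thermal enthalpy. Class aside, over 22,021 computed steps in which two molecules become one, none larger than 28 non-hydrogen atoms, the corrections have their median at +18.1 kcal/mol; +16.1 kcal/mol to +19.7 kcal/mol holds four in five; a step of an unknown class can go by this: add 18.1 kcal/mol to its electronic reaction energy, give or take 2.0 kcal/mol. That count is mostly of cycloadditions, though, and a whole class of any kind can lie outside its margin, often at about 15 kcal/mol. In this class by itself 51 steps are counted: a median correction of +19.9 kcal/mol, with four in five from +18.4 kcal/mol to +20.6 kcal/mol; this step lies at the lower end of that range. The finer rule puts the reaction energy in free energy of a further step of the class at its electronic reaction energy plus 19.9 kcal/mol, margin 1.5 kcal/mol, that range's farthest reach from its median; both margins are on the correction between the two kinds of energy, neither on the level's own error. Worked on this step, the rule by the count of molecules gives -33.9 kcal/mol; computed: -33.6 kcal/mol; 0.3 kcal/mol apart, inside the count's margin of 2.0 kcal/mol. Worked with the class's median, -52.0 kcal/mol plus 19.9 kcal/mol comes to -32.1 kcal/mol, 1.5 kcal/mol from the computed -33.6 kcal/mol, inside the class's margin of 1.5 kcal/mol; of the two the rule by the count of molecules lands nearer.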